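To be made and broken in `C/[N:3]=[C:1](\C)[O:9][c:2]1ccccc1>>C[N:3]([C:1](C)=[O:9])[c:2]1ccccc1`: C2-N3 forms and C2-O9 breaks. Note to self: read it atom by atom. C2 is the ring carbon of the phenyl group that carries the link, and in the reactant it is bonded to O9. O9 is singly bonded to C1, and C1 carries a methyl group and a double bond to N3. N3 carries the other methyl group and has two neighbours in all. Walk along the chain O9, C1, N3: the phenyl group starts at one end of it and finishes at the other end. Both structures hold the same atoms, one molecule in and one molecule out, with no formal charge anywhere as drawn. So this is an isomerisation in which the phenyl group changes its partner atom.

The other two changes sit in the chain itself. O9-C1 rises to a double bond, and C1-N3 drops to a single bond. Now read the product: C1 is the carbonyl carbon of an amide, with its methyl group still on it, and N3 has three neighbours, namely C1, C2 and its methyl carbon. O9 ends with C1 as its one neighbour. The phenyl ring stays whole as drawn, and neither methyl group changes its bonds. Four bonds change, at four atoms: C1, C2, N3 and O9.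

What does it cost to take the phenyl group across from O9 to N3?

Energies are electronic, at B3LYP-D3(BJ)/def2-SVP; the barrier is counted from the minimum at the reactant end of the path; each number in a solvent rests on single points at the gas-phase geometries and is set against the gas phase; 0.5 kcal/mol or less counts as about the same. The calculation gives a barrier of 40.8 kcal/mol in the gas phase. In the conductor-like model acetonitrile lowers the barrier by 2.4 kcal/mol and toluene lowers it by 1.3 kcal/mol. In SMD acetonitrile lowers the barrier by 2.9 kcal/mol and toluene lowers it by 1.8 kcal/mol. Which of the two continuum models is used, the conductor-like one or SMD, moves the barrier by no more than 0.5 kcal/mol for either solvent. The charges are IAO charges. The labelled atoms are C1, the chain carbon bearing a methyl group; C2, the phenyl carbon that is bonded to O9 in the reactant and to N3 in the product; N3, the nitrogen; and O9, the oxygen; at them C2-N3 forms, C2-O9 breaks, O9-C1 rises to a double bond and C1-N3 drops to a single bond. Signs aside, the labelled atoms bear about as much charge at the transition state as at the reactant end of the path. Take 100 steps computed alike whose labelled atoms bear about as much charge, signs aside, at the transition state: acetonitrile in the conductor-like model lowers the barrier in 51 of them, leaves it about the same in 33 and raises it in 16; this step is among the 51 with the lower barrier; in SMD acetonitrile lowers this step's barrier.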